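Across `C[C:3](C)([C:8]#[CH:9])[O:1][S@@:7](=O)C#N>>C[C:3](C)=[C:8]=[CH:9][S@:7](=O)(C#N)=[O:1]`, the bond to be made is C9-S7 and the bond to be broken is C3-O1. The step drawn here, read from left to right, is a [2,3] rearrangement of a propargyl sulfinate to an allenyl sulfone. The sulfinate on the left is built around S7, a stereocentre as drawn, which carries a doubly bonded oxygen, a cyano group and O1. O1 links S7 to C3, and C3 bears two methyl groups and the alkyne carbon C8. C8 is triply bonded to C9, the alkyne end, which carries one hydrogen. In the allenyl sulfone on the right, the chain C3, C8, C9 is cumulated, with the two methyl groups at one end and S7 at the other. C8-C3 rises to a double bond. O1-S7 rises to a double bond, which gives S7 two doubly bonded oxygens beside the cyano group and C9. C9-C8 goes from a triple to a double bond. At the saddle point, the reacting atoms form a ring of five atoms. The structures are the gas-phase ones throughout, and a solvent model is laid on them in single-point calculations; one level serves throughout, B3LYP-D3(BJ)/def2-SVP, and the energies are electronic; a barrier is counted from the reactant at its lowest located minimum. This step's barrier is 29.5 kcal/mol in the gas phase and 25.9 kcal/mol in a conductor-like polarizable continuum model of acetonitrile: the change of medium shifts the barrier by -3.6 kcal/mol. In the class as counted, 79 steps, a median shift of -1.9 kcal/mol is found, and a span of -3.1 kcal/mol to -1.3 kcal/mol for eight of ten; this step belongs to those counted and lies below that span. As for a further step of this class, take 1.9 kcal/mol off the value in the gas phase, and the result estimates that step's barrier in the conductor-like model of acetonitrile, plus or minus 1.2 kcal/mol (so far does the span reach from its median); such a margin leaves the continuum model's own error aside; with 1.2 kcal/mol of margin on 1.9 kcal/mol, eight cases of ten share the sign of the shift, while its size runs from -3.1 kcal/mol to -1.3 kcal/mol. Taking this step as the case, 29.5 kcal/mol less 1.9 kcal/mol is 27.6 kcal/mol, while the conductor-like model of acetonitrile gives 25.9 kcal/mol, and that leaves 1.7 kcal/mol, outside the margin; without the 1.9 kcal/mol of the rule the gap is 3.6 kcal/mol.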